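`Br/[CH:3]=[CH:7]/[O:5][CH2:6][C:4]#[CH:2]>>Br[C@H:3]([CH:2]=[C:4]=[CH2:6])[CH:7]=[O:5]`

`CCOC(=O)/[CH:3]=[CH:7]/[O:5][CH2:6][C:4]#[CH:2]>>CCOC(=O)[C@H:3]([CH:2]=[C:4]=[CH2:6])[CH:7]=[O:5]`

One class holds both reactions shown: taken from left to right as drawn, either one is a propargyl Claisen-type [3,3]-sigmatropic rearrangement to an allene.

Same in both members: one molecule stands on the left, one on the right, and the six-atom chain C3, C7, O5, C6, C4, C2 carries every bond that changes. On the left-hand side that chain has a double bond C3-C7, the oxygen O5 between C7 and C6, and a terminal triple bond C4-C2 attached to C6. On the right-hand side C7 and O5 make an aldehyde, C2, C4 and C6 make the allene, and C3 is a saturated carbon holding a hydrogen, the changed group, C2 and C7.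

Bond changes, told once for both members: C3-C2 is a new bond and O5-C6 is lost. C7-O5 rises to a double bond, C6-C4 rises to a double bond, and C3-C7 drops to a single bond. C4-C2 is drawn triple on the left and double on the right.

The one changed group is a bromine atom in the bromo member and an ethoxycarbonyl group, joined through its carbonyl carbon, in the ethoxycarbonyl member. On both sides of each reaction it sits directly on C3, itself an atom whose bonds change.

The same structures, optimised at B3LYP-D3(BJ)/def2-SVP, are used for both kinds of energy, and the harmonic frequencies come from that level; one definition serves both members: right-hand side less left-hand side, taken between the reactant and the product, each at its lowest located minimum; two reaction energies within 1.0 kcal/mol of each other are too close to call; otherwise the more negative one is named as the lower; the level B3LYP-D3(BJ)/def2-SVP and the gas phase are common to the four reaction energies; in the free energies the temperature is 298.15 K and each molecule is an ideal gas at 1 atm.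

Taken in electronic energy, the reaction energy is -27.3 kcal/mol in the bromo member's case and -15.9 kcal/mol in the ethoxycarbonyl member's: a difference of 11.4 kcal/mol, and the bromo member lies lower.

In free energy the bromo member shows a reaction energy of -28.3 kcal/mol, the ethoxycarbonyl member one of -18.2 kcal/mol; the two differ by 10.1 kcal/mol, with the bromo member the lower.

The difference, the ethoxycarbonyl member's reaction energy less the bromo member's, is what a formal exchange would cost or give: the ethoxycarbonyl member's reaction forwards together with the bromo member's backwards.

The shifts from electronic energy to free energy are -1.0 kcal/mol (the bromo member) and -2.3 kcal/mol (the ethoxycarbonyl member); the difference between the two changes by 1.3 kcal/mol, from +11.4 kcal/mol to +10.1 kcal/mol.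

Within the class (79 counted pairs from 54 reactions), a reaction energy shifts by 1.2 kcal/mol in the median, a difference by 0.9 kcal/mol (sizes only); eight in ten differences change by 1.5 kcal/mol at most; ranking is possible in electronic energy for 69 pairs: in free energy the ranking comes out the same in 67, opposite in none, too close to call in 2; this pair was itself counted.

Given a further pair from this class, take the difference as it stands in electronic energy and use that value in free energy: eight pairs out of ten stay within 1.5 kcal/mol; the lower member stays the lower in 67 of 69 pairs that can be ranked; single reaction energies are shifted more, but less than twice as much: 1.2 kcal/mol against 0.9 kcal/mol in the median; the accuracy of the harmonic treatment is not what these counts test.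

This pair: a change of 1.3 kcal/mol in the difference, within the 1.5 kcal/mol that covers eight pairs in ten; in electronic energy as in free energy, the lower reaction energy belongs to the bromo member.

How often such an estimate holds was counted on some computed cases of the class; for further cases it may hold less often.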